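`COc1cccc[c:7]1[O:6][C:4](SC)=[S:8]>>COc1cccc[c:7]1[S:8][C:4](SC)=[O:6]`

`CS[C:4](=[S:8])[O:6][c:7]1ccccc1C(F)F>>CS[C:4]([S:8][c:7]1ccccc1C(F)F)=[O:6]`

One class holds both reactions shown: taken from left to right as drawn, either one is a 1,3 shift of an aryl group from oxygen to sulfur in O-aryl thiono compounds.

The single change between the two structures is one group on the benzene ring: the methoxy member carries a methoxy group where the difluoromethyl member carries a difluoromethyl group. In each member that group is bonded to the ring carbon next to C7, on the left-hand side and on the right-hand side alike. It is therefore next to an atom whose bonds change, and it is bonded to none of O6, C4 and S8. On the left-hand side of each reaction, C7 of the ring is bonded to O6, O6 is bonded to C4, and C4 holds a methylthio group and a double bond to S8. The right-hand side is an isomer of that molecule: the ring has S8 on C7, and C4 holds a double bond to O6. For both reactions, C7-S8 is the new bond and C7-O6 is lost. O6-C4 rises to a double bond, and C4-S8 drops to a single bond.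

A reaction energy is, for both members, the difference between the reactant and the product, each at its lowest located minimum, left-hand side subtracted from right-hand side; in the solvent model no structure is relaxed again: reactants and products stand as optimised in the gas phase; the level B3LYP-D3(BJ)/def2-SVP and electronic energy are common to the four reaction energies; lower means more negative or less positive, and a lower member is named only where the two differ by more than 1.0 kcal/mol.

Taken in the gas phase, the reaction energy is -14.3 kcal/mol in the methoxy member's case and -11.9 kcal/mol in the difluoromethyl member's; the two differ by 2.4 kcal/mol, with the methoxy member the lower.

The methoxy member has a reaction energy of -14.2 kcal/mol in a conductor-like polarizable continuum model of toluene, the difluoromethyl member one of -12.2 kcal/mol, so that the methoxy member lies 2.0 kcal/mol lower.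

Run the difluoromethyl member's reaction forwards and the methoxy member's backwards, on paper: the energy of that exchange is the difluoromethyl member's reaction energy less the methoxy member's.

On going from the gas phase to the conductor-like model of toluene the reaction energy of the methoxy member shifts by +0.1 kcal/mol, the one of the difluoromethyl member by -0.3 kcal/mol; the difference reads +2.4 kcal/mol in the gas phase and +2.0 kcal/mol in the conductor-like model of toluene and so changes by 0.4 kcal/mol.

For 160 counted pairs from 145 reactions of the class, one reaction energy shifts by 0.3 kcal/mol and a pair's difference by 0.1 kcal/mol (median sizes); in eight pairs out of ten the difference changes by 0.3 kcal/mol at most; of 60 pairs with a lower member in the gas phase, that member is still the lower in the conductor-like model of toluene in 53, the other one in none, and the call is too close in 7; the pairs counted for the class include this pair.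

If a pair is a new one of this class, take the difference in the conductor-like model of toluene to be its value in the gas phase: within 0.3 kcal/mol of that value eight times out of ten; in 53 of the 60 ranked pairs the lower member stays the same; a difference changes by 0.1 kcal/mol in the median, a reaction energy on its own shifts by 0.3 kcal/mol: at least twice as much; the counts compare one setting with the other and give no verdict on the continuum model.

In this pair the difference changes by 0.4 kcal/mol, outside the rule's 0.3 kcal/mol; and the methoxy member keeps the lower reaction energy from the gas phase to the conductor-like model of toluene.

How often such an estimate holds was counted on some computed cases of the class; for further cases it may hold less often.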